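`C[OH:8].[H]/N=[CH:2]/[C:1](=C)C`

Which of H8-C2, O8-C1, O8-H8 and C1-C2 have to be made and which broken in `C[OH:8].[H]/N=[CH:2]/[C:1](=C)C>>C=[C:1](C)[O:8]C.N=[CH2:2]`? A carbon-hydrogen bond forms, a carbon-oxygen bond forms, a carbon-carbon bond breaks and a hydrogen-oxygen bond breaks: this pattern the step shares with the other members of its class, steps that start from two molecules, all from a public data set, all recomputed alike. Membership goes by the changing bonds and by which of them share an atom, not by what else the molecules bear; the largest member has 10 non-hydrogen atoms.

What are the two molecules? The one on the left is methanol: O8 carries a methyl group and H8. The other is an imine: C2 carries one hydrogen, a double bond to a nitrogen with a hydrogen of its own, and a single bond to C1. C1 carries a methyl group and a double bond to a methylene end.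

Which atoms change partners? O8-H8 breaks and H8-C2 forms, and this hands H8 from oxygen to carbon. C1-C2 breaks and O8-C1 forms, and this gives C1 an oxygen in place of C2.

What ring does the step pass through? At the saddle point the reacting atoms O8, H8, C2 and C1 form a ring of four atoms.

What is new in the products? C1 now bears O8 with its methyl group, in the enol ether `C=[C:1](C)[O:8]C`. C2 now bears the former H8, in methanimine, `C=N`.

On geometries from B3LYP-D3(BJ)/def2-SVP throughout: electronic energies in the gas phase, with barriers from the separated molecules.

This step's barrier reads 97.3 kcal/mol at M06-2X/def2-TZVP and 97.7 kcal/mol at ωB97M-V/def2-TZVP, a move by +0.4 kcal/mol. Over 69 steps of the class, computed alike, that change has a median of -0.3 kcal/mol; its middle eight tenths run from -1.3 kcal/mol to +0.2 kcal/mol: this step lies over the upper end of that span. The class's median move is small, -0.3 kcal/mol, so it is the allowance that counts; take the barrier at M06-2X/def2-TZVP of a next step computed alike and add the median of its class; the barrier at ωB97M-V/def2-TZVP should lie within 1.0 kcal/mol of that: of the steps counted, eight of ten or more bear that out. If nothing is added, this step's barrier at M06-2X/def2-TZVP is 0.4 kcal/mol off the one at ωB97M-V/def2-TZVP; once the median is added the distance is 0.7 kcal/mol (the sum: 97.0 kcal/mol): within the allowance; on this step the median added makes the miss larger, not smaller; the allowance is the greater distance from the median to an end of the span, so a step past the end nearer the median may still lie within it. This step is itself among the 69 steps counted.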